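`C/[N:6]=[N+:5](\C)[N-:7]C(=O)C(F)(F)F.CCO[C:1]#[CH:4]`

Two bonds have to be made in this step, N6-C4 and N7-C1, and the reaction as drawn is `C/[N:6]=[N+:5](\C)[N-:7]C(=O)C(F)(F)F.CCO[C:1]#[CH:4]>>CCO[C:1]1=[CH:4][N:6](C)[N:5](C)[N:7]1C(=O)C(F)(F)F`. No bond is drawn as broken outright; the atoms that stay joined are N6 and N5, N5 and N7, and C4 and C1. The azimine `C/[N:6]=[N+:5](\C)[N-:7]C(=O)C(F)(F)F` is an open chain of three nitrogen atoms with N5 in the middle. N5 carries a methyl group and the positive formal charge and is doubly bonded to N6, which carries the second methyl group. N7, at the other end of the chain, carries the negative formal charge and the trifluoroacetyl group. The alkyne `CCO[C:1]#[CH:4]` has its triple bond between C1 and C4: C1 carries the ethoxy group, and C4 carries a hydrogen atom. The two ends of the nitrogen chain have to reach the two alkyne carbons, N6 at C4 and N7 at C1. In the drawn product `CCO[C:1]1=[CH:4][N:6](C)[N:5](C)[N:7]1C(=O)C(F)(F)F` these two new bonds close a ring of five atoms: N5, N6, C4, C1 and N7. There N6-N5 drops to a single bond, and C4-C1 has gone from a triple to a double bond. N5-N7 is drawn as a single bond on both sides.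

The step drawn here, read from left to right, is a 1,3-dipolar cycloaddition of an azimine to an alkyne.

The level is B3LYP-D3(BJ)/def2-SVP in the gas phase and the energies are given in electronic energy, unless something else is named; a barrier is counted from the complex of the two partners. The bond orders are of Wiberg's kind, in the IAO basis.

How long are N6-C4 and N7-C1 at a point below the transition state? 24% into the stretch of the path in which the bonds change, the electronic energy at B3LYP-D3(BJ)/def2-SVP in the gas phase stands at 14.1 kcal/mol above the complex of the two partners; N6-C4 is 2.23 Å long (bond order 0.21), N7-C1 is 2.54 Å long (0.11).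

Where does the transition state lie on this stretch? The transition state lies at 36% of the stretch of the path in which the bonds change. Judged by how far the bond changes have come, the transition state is early.

How high does it stand? The climb to it comes out as a 15.5 kcal/mol barrier in electronic energy above the complex of the two partners at B3LYP-D3(BJ)/def2-SVP in the gas phase. Beside that stands a 20.6 kcal/mol barrier in electronic energy above the complex of the two partners at ωB97M-V/def2-TZVP//B3LYP-D3(BJ)/def2-SVP in the gas phase. Along the path the bonds change in one stage.

How do N6-C4 and N7-C1 stand near the close of that stretch? 99% into the stretch of the path in which the bonds change, the electronic energy at B3LYP-D3(BJ)/def2-SVP in the gas phase stands at 34.6 kcal/mol below the complex of the two partners; N6-C4 is 1.43 Å long (bond order 1.05), N7-C1 is 1.58 Å long (0.86). At 99% of that stretch the path is not yet at its end: the energy there lies 15.0 kcal/mol above the minimum at the product end of the path. The calculation gives a reaction energy of -49.6 kcal/mol in electronic energy between the minima at the two ends of the path at B3LYP-D3(BJ)/def2-SVP in the gas phase.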